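Student: How do I read these two rearrangements side by side when one of them moves a hydrogen atom and the other moves none?

Tutor: Start with the drawings. The first reaction is `C[C:5]1=[N:11]N[C:7](=O)[N:8](N)C1>>C[C:5]1([N:11]2N[C:7]2=O)C[N:8]1N`, and the second reaction is `C/[N:3]=[C:10]1/[C@@H]2C[C@@H:12]2[O:2]1>>C[NH:3][C:10]1=[O+:2][C-:12]2C[C@@H]12`. Each has a single molecule on the left of the arrow and a single molecule on the right. Nothing is added and nothing leaves; the atoms are only joined up anew.

Take the first reaction whole. What goes in is `C[C:5]1=[N:11]N[C:7](=O)[N:8](N)C1`, a six-membered ring. Going round it, you meet C5, which carries a methyl group; N11, tied to C5 by a double bond; a nitrogen that carries one hydrogen; the carbonyl carbon C7; N8, which carries an amino group; and a methylene group that leads on to C5 again. Three of the six ring atoms are nitrogen, and a fourth nitrogen hangs outside the ring on N8. Now the changes. N8-C7 breaks, which opens the six-membered ring between the carbonyl carbon and the nitrogen with the amino group. N8-C5 forms, and N8, C5 and the methylene group between them become a ring of three atoms. C7-N11 forms, and C7, N11 and the nitrogen with one hydrogen become another ring of three atoms. C5-N11 drops to a single bond, and it is the link that holds the two small rings to each other. C5, N11, C7 and N8 are the reacting atoms, and at the transition state they form a ring of four atoms. The product `C[C:5]1([N:11]2N[C:7]2=O)C[N:8]1N` keeps the methyl group, the carbonyl group and the amino group. C5 now has four single bonds: to the methyl group, to the methylene group, to N8 and to N11. Every hydrogen stays on the atom that carried it in the reactant.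

The level is ωB97M-V/def2-TZVP on geometries from B3LYP-D3(BJ)/def2-SVP in the gas phase throughout; each barrier is counted from the minimum at the reactant end of the path. A frequency calculation at B3LYP-D3(BJ)/def2-SVP gives the zero-point and thermal terms; the temperature is 298.15 K. The barrier of the first reaction, kind by kind, in kcal/mol: 95.3 (electronic energy), 92.5 (with zero-point energy), 92.2 (enthalpy), 93.2 (free energy, harmonic, 1 atm), 93.0 (free energy, low modes after Grimme, 1 M).

Now the second reaction. What goes in is `C/[N:3]=[C:10]1/[C@@H]2C[C@@H:12]2[O:2]1`, two small rings fused along one bond. A ring of four atoms holds O2, C10, a carbon with one hydrogen, and C12. A ring of three atoms holds that same carbon, C12 and a methylene group. Outside the rings, C10 has a double bond to N3, and N3 carries a methyl group. C12 is bonded to O2 and carries H12. The changes are these. C12-H12 breaks and N3-H12 forms: H12 leaves carbon and ends on nitrogen. N3-C10 drops to a single bond, and C10-O2 rises to a double bond. Both rings are still there in the product `C[NH:3][C:10]1=[O+:2][C-:12]2C[C@@H]12`. New in it are a bond from nitrogen to hydrogen, a formal positive charge on O2 and a formal negative charge on C12.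

From electronic energy to free energy, the second reaction's barrier in kcal/mol reads 99.1 (electronic energy), 95.0 (zero-point energy added), 94.8 (enthalpy), 95.5 (free energy, harmonic, 1 atm), 95.4 (free energy, low modes after Grimme, 1 M). Moving the standard state from 1 atm to 1 M leaves both free-energy barriers as they are: in each reaction one species goes in and one saddle point comes out. Apart from the standard state, the last step moves the first reaction's barrier by -0.2 and the second's by -0.1 kcal/mol: the low modes' treatment after Grimme.

Lay the drawings next to each other. Each reactant is a ring compound with a methyl group. In each, the carbon-nitrogen double bond of the reactant is drawn single in the product, and each product contains a ring of three atoms. There the likeness ends. The first reaction rebuilds its skeleton: one six-membered ring goes in, and two rings of three atoms joined by a single bond come out. The second reaction keeps its skeleton and moves one hydrogen atom and one double bond. The first product is drawn with no formal charge, the second product with a positive oxygen and a negative carbon. The first reactant holds four nitrogen atoms and one oxygen atom, the second reactant one of each. The bonds to hydrogen can be counted too. The first reactant has eight: three in the methyl group, two in the methylene group, two in the amino group and one on the ring nitrogen. The second reactant has seven: three in the methyl group, two in the methylene group, one on the carbon shared by both rings, and the one from C12 to H12.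

On the point of the moving atoms, one or more of the bonds that form or break in the second reaction end at a hydrogen atom, in the first reaction none does; both start from one molecule and end as one. For the ring reshuffle and the hydrogen shift the calculation finds that zero-point energy shifts the second reaction's barrier by -4.1 and the first reaction's by -2.8 kcal/mol; 1.3 kcal/mol lies between the two steps, and the lower one is the second reaction's. With the bonds to hydrogen counted off the two reactants, above 2,500 cm-1 the first reaction has eight modes in the reactant and eight at the saddle point, the second seven and six; in both the first count equals the number of bonds to hydrogen atoms. C12-H12 breaks in the hydrogen shift, and of the two zero-point steps the modes above 2,500 cm-1 give +0.5 in the first reaction and -4.6 kcal/mol in the second, 5.1 kcal/mol apart, the lower in the second reaction; all other modes together give -3.3 in the first and +0.5 kcal/mol in the second. The zero-point step is the lower where a hydrogen is among the atoms whose bonds form or break, as in 79 of 100 pairs of this kind. The modes above 2,500 cm-1 are the stretches of the bonds to hydrogen; in the second reaction the hydrogen whose bond breaks has no such stretch at the saddle point, and that stretch's zero-point energy comes off the barrier. Each reaction also has relatives of its own kind; among the 2,894 reactions from one molecule with no hydrogen among the atoms whose bonds form or break, whose changing bonds close a ring of four, the zero-point step has a median of -1.9 and its first and last tenth at -3.3 and -0.8 kcal/mol: the first reaction's, -2.8 kcal/mol, lies between these two tenths. Likewise for the hydrogen shift, among the 624 reactions from one molecule, where a hydrogen goes from carbon to nitrogen, the zero-point step has a median of -3.9 and its first and last tenth at -4.9 and -3.1 kcal/mol: the second reaction's, -4.1 kcal/mol, lies between these two tenths. Put the two rearrangements next to each other once again, and in electronic energy the second reaction's barrier is the higher by 3.8 kcal/mol, in free energy (low modes after Grimme, 1 M) by 2.4 kcal/mol: the gap has shrunk by 1.4 kcal/mol.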